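`COC(=O)C[N:2]=[N+:7]=[N-:8].O=C(C(F)(F)F)[CH:5]=[CH2:6]`

The azide carries its nitrogen N2 on a methylene group, and that methylene bears an ester group. The alkene ends in a methylene carbon, C6, while its other carbon, C5, bears a ketone carbonyl whose far side holds a trifluoromethyl group. The step as drawn is `COC(=O)C[N:2]=[N+:7]=[N-:8].O=C(C(F)(F)F)[CH:5]=[CH2:6]>>COC(=O)C[N:2]1[N:7]=[N:8][CH2:6][C@@H:5]1C(=O)C(F)(F)F`. The step drawn here, read from left to right, is a 1,3-dipolar cycloaddition of an azide to an alkene. N2-C5 and N8-C6 form. C5-C6 drops to a single bond, and N2-N7 drops to a single bond as well. The product is a ring of five atoms holding N2, N7, N8, C6 and C5. In the transition state considered here, the ketone carbonyl is s-trans to the reacting C5-C6 double bond.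

From the structures one would expect the ketone on C5 to make the alkene electron poor and C6 the more electrophilic site. The forecaster mistook N8 for the more nucleophilic end of the dipole, which in an azide is the substituted nitrogen, N2. On that premise the polarization would be matched, and should give a barrier below that of a plain alkene. The forecaster judged the ester group too remote to alter the dipole. Trading two pi bonds for two sigma bonds would make the step downhill. Lost conjugation between the alkene and the ketone should trim that gain, and so should lone-pair repulsions in the new ring.

The setting, unless another is named: electronic energy, ωB97M-V/def2-TZVP//B3LYP-D3(BJ)/def2-SVP, the gas phase, with a barrier measured from the separated molecules. The calculation assigns this saddle point a barrier of 15.8 kcal/mol at ωB97M-V/def2-TZVP//B3LYP-D3(BJ)/def2-SVP in the gas phase, in electronic energy, above the separated molecules. The blind forecast of 16.0 kcal/mol for the barrier in electronic energy above the separated molecules at ωB97M-V/def2-TZVP//B3LYP-D3(BJ)/def2-SVP in the gas phase proved 0.2 kcal/mol too high, which counts as a hit.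

That figure belongs to one method on one set of structures, and the same saddle point carries other numbers under other methods. Level after level on the same structures (the saddle point and the minima on both sides, from B3LYP-D3(BJ)/def2-SVP), the barrier in electronic energy above the separated molecules in the gas phase reads 8.1 kcal/mol at B3LYP-D3(BJ)/def2-SVP, 14.6 kcal/mol at B3LYP-D3(BJ)/def2-TZVP, 10.7 kcal/mol at M06-2X/6-31G(d), 19.1 kcal/mol at ωB97X-D/def2-TZVP and 15.8 kcal/mol at ωB97M-V/def2-TZVP. Each of these can be set against the level that produced the geometries. There, in electronic energy in the gas phase, the change from B3LYP-D3(BJ)/def2-SVP to B3LYP-D3(BJ)/def2-TZVP//B3LYP-D3(BJ)/def2-SVP raises the barrier, counted from the separated molecules, by 6.5 kcal/mol. Likewise, in electronic energy in the gas phase, the change from B3LYP-D3(BJ)/def2-SVP to M06-2X/6-31G(d)//B3LYP-D3(BJ)/def2-SVP raises the barrier, counted from the separated molecules, by 2.6 kcal/mol. The third comparison of this kind concerns the remaining functional: in electronic energy in the gas phase, the change from B3LYP-D3(BJ)/def2-SVP to ωB97X-D/def2-TZVP//B3LYP-D3(BJ)/def2-SVP raises the barrier, counted from the separated molecules, by 11.0 kcal/mol.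

The medium comes last, with two continuum treatments for each of two solvents. At B3LYP-D3(BJ)/def2-SVP, in electronic energy, a conductor-like polarizable continuum model of acetonitrile in place of the gas phase raises the barrier, counted from the separated molecules, by 2.7 kcal/mol, and at B3LYP-D3(BJ)/def2-SVP, in electronic energy, the SMD (solvation model based on density) continuum model of acetonitrile in place of the gas phase raises the barrier, counted from the separated molecules, by 1.3 kcal/mol. At B3LYP-D3(BJ)/def2-SVP, in electronic energy, a conductor-like polarizable continuum model of toluene in place of the gas phase raises the barrier, counted from the separated molecules, by 1.5 kcal/mol, while at B3LYP-D3(BJ)/def2-SVP, in electronic energy, the SMD (solvation model based on density) continuum model of toluene in place of the gas phase moves the barrier, counted from the separated molecules, by 0.3 kcal/mol: the two values count as about the same.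

Beyond the saddle point lies the ring. The path ends with a -22.5 kcal/mol reaction energy at ωB97M-V/def2-TZVP//B3LYP-D3(BJ)/def2-SVP in the gas phase, in electronic energy, between the minima at the two ends of the path. The same path shows a -17.2 kcal/mol reaction energy at B3LYP-D3(BJ)/def2-SVP in the gas phase, in electronic energy, between the minima at the two ends of the path. The calculation also yields a -29.0 kcal/mol reaction energy at ωB97M-V/def2-TZVP//B3LYP-D3(BJ)/def2-SVP in the gas phase, in electronic energy, between the separate, relaxed molecules of the two sides. The blind forecast of -30.0 kcal/mol for the reaction energy in electronic energy between the separate, relaxed molecules of the two sides at ωB97M-V/def2-TZVP//B3LYP-D3(BJ)/def2-SVP in the gas phase proved 1.0 kcal/mol too low, which counts as a hit.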